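Two bonds have to change in `C[C:1](=[S:7])[O:8][c:4]1cccc(C(=O)C(F)(F)F)c1>>C[C:1]([S:7][c:4]1cccc(C(=O)C(F)(F)F)c1)=[O:8]`: C4-S7 forms and C4-O8 breaks. The ring carbon C4 starts out tied to oxygen O8 and has to end up tied to sulfur S7. Around C1 the drawing changes too: C1-S7 drops to a single bond and O8-C1 rises to a double bond. As drawn, from left to right, this step is a 1,3 shift of an aryl group from oxygen to sulfur in O-aryl thiono compounds.

What does it cost to get over the top between these two structures? How far does that figure move with the kind of energy I quote, and from which point do I count it?

The setting, unless another is named: electronic energy, ωB97M-V/def2-TZVP//B3LYP-D3(BJ)/def2-SVP, the gas phase, with a barrier measured from the reactant at its lowest located minimum. The calculation gives the step a barrier of 42.8 kcal/mol in electronic energy above the reactant at its lowest located minimum at ωB97M-V/def2-TZVP//B3LYP-D3(BJ)/def2-SVP in the gas phase.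

The vibrations come next. Zero-point energy is the vibrational energy a molecule keeps even at absolute zero, the motion that no cooling can remove. With this term included, the step shows a barrier of 41.1 kcal/mol in electronic energy with zero-point energy above the reactant at its lowest located minimum at ωB97M-V/def2-TZVP//B3LYP-D3(BJ)/def2-SVP in the gas phase. Enthalpy brings a barrier of 41.0 kcal/mol in enthalpy above the reactant at its lowest located minimum at ωB97M-V/def2-TZVP//B3LYP-D3(BJ)/def2-SVP in the gas phase. Moving on to free energy, the step has a barrier of 41.6 kcal/mol in free energy (harmonic, 1 atm) above the reactant at its lowest located minimum at ωB97M-V/def2-TZVP//B3LYP-D3(BJ)/def2-SVP in the gas phase. Treating the low modes after Grimme brings a barrier of 41.4 kcal/mol in free energy (low modes after Grimme, 1 atm) above the reactant at its lowest located minimum at ωB97M-V/def2-TZVP//B3LYP-D3(BJ)/def2-SVP in the gas phase.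

The standard state is the remaining choice. The harmonic treatment at the other standard state comes to a barrier of 41.6 kcal/mol in free energy (harmonic, 1 M) above the reactant at its lowest located minimum at ωB97M-V/def2-TZVP//B3LYP-D3(BJ)/def2-SVP in the gas phase. The Grimme treatment there comes to a barrier of 41.4 kcal/mol in free energy (low modes after Grimme, 1 M) above the reactant at its lowest located minimum at ωB97M-V/def2-TZVP//B3LYP-D3(BJ)/def2-SVP in the gas phase.

The method used for the geometries offers the same comparison as shifts. At B3LYP-D3(BJ)/def2-SVP in the gas phase, electronic energy with zero-point energy in place of electronic energy lowers the barrier, counted from the reactant at its lowest located minimum, by 1.7 kcal/mol. At B3LYP-D3(BJ)/def2-SVP in the gas phase, free energy (harmonic, 1 M) in place of electronic energy lowers the barrier, counted from the reactant at its lowest located minimum, by 1.2 kcal/mol.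

Now the starting point. One molecule goes in and one comes out, so there are no two partners to bring together. The path itself begins at a minimum of its own, and that gives a second place to count from. Back in electronic energy, this count shows a barrier of 42.8 kcal/mol in electronic energy above the minimum at the reactant end of the path at ωB97M-V/def2-TZVP//B3LYP-D3(BJ)/def2-SVP in the gas phase.

Where does the step lead? In the product `C[C:1](=[O:8])[S:7][c:4]1cccc(C(=O)C(F)(F)F)c1`, S7 links C1 to the ring and O8 is bonded to C1 alone. The step shows a reaction energy of -11.9 kcal/mol in electronic energy between the minima at the two ends of the path at ωB97M-V/def2-TZVP//B3LYP-D3(BJ)/def2-SVP in the gas phase. The geometry method reports a reaction energy of -10.8 kcal/mol in electronic energy between the minima at the two ends of the path at B3LYP-D3(BJ)/def2-SVP in the gas phase.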